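An ethoxy group and a trimethylsilyl group sit on neighbouring ring carbons of the reactant, as the reaction drawn here has them: `CCO[C:8]1=[CH:7][CH:4]=[CH:9][C@@H:3]1[Si:5](C)(C)C>>CCO[C@@:8]1([Si:5](C)(C)C)[CH:7]=[CH:4][CH:9]=[CH:3]1`. As drawn, from left to right, this step is a [1,5]-sigmatropic shift of a silyl group around a cyclopentadiene ring.

The reactant has a five-membered ring of carbon atoms, running C8, C7, C4, C9, C3 and back to C8. Two double bonds, C8-C7 and C4-C9, lie in the ring, with C7 and C4 joined by a single bond. C3 is the one saturated ring atom, and it is a stereocentre as drawn: it bears a hydrogen and the silicon atom Si5, besides its ring neighbours C8 and C9. Si5 carries three methyl groups. C8 is a doubly bonded ring carbon that bears the oxygen of the ethoxy group and no hydrogen. C7, C4 and C9 each bear one hydrogen.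

Two bonds to silicon are involved in the step. Si5-C3 breaks and Si5-C8 forms, so the silyl group passes between two adjacent ring atoms, and the atom that receives it is the carbon bearing the ethoxy group. The ring's other bonds change in the same step: C8-C7 drops to a single bond, C4-C9 drops to a single bond, C3-C9 rises to a double bond, and C7-C4 rises to a double bond. The ethyl group and the methyl groups on silicon stay as drawn, and no ring opens or closes.

In the product, C8 is the saturated ring atom and bears both the ethoxy group and the trimethylsilyl group, while C3 is a doubly bonded ring carbon with its one hydrogen.

Counted from the reactant at its lowest located minimum: electronic energies, gas phase, geometries from B3LYP-D3(BJ)/def2-SVP throughout. This step's barrier reads 22.7 kcal/mol at B3LYP-D3(BJ)/def2-SVP and 22.9 kcal/mol at B3LYP-D3(BJ)/def2-TZVP, a move by +0.2 kcal/mol. For that change the class's median is -0.1 kcal/mol over 212 steps computed alike; eight of ten lie between -0.5 kcal/mol and +0.3 kcal/mol; this step lies inside that span. Between B3LYP-D3(BJ)/def2-SVP and B3LYP-D3(BJ)/def2-TZVP the class's median move is small, -0.1 kcal/mol: on a next step of this class computed alike it is the allowance that counts: 0.4 kcal/mol around the barrier at B3LYP-D3(BJ)/def2-SVP with the median added, as in eight of ten or more of these steps. Tried on this step: 22.6 kcal/mol expected, 22.9 kcal/mol found at B3LYP-D3(BJ)/def2-TZVP: off by 0.3 kcal/mol, inside the allowance.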